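`O=C(N[CH2:4][C:5]1([N:2]2CCN(c3ccccc3)CC2)[CH2:3][CH2:8][O:7][CH2:1][CH2:6]1)c1cccnc1Sc1ccccc1`

On carbon C5 of this ring sit the piperazine, held through N2 and carrying a phenyl on its far nitrogen, and the methylene C4, which leads through an amide to a pyridine bearing a phenyl through sulfur. `O=C(N[CH2:4][C:5]1([N:2]2CCN(c3ccccc3)CC2)[CH2:3][CH2:8][O:7][CH2:1][CH2:6]1)c1cccnc1Sc1ccccc1` The atoms that move are the ring itself, C3-C8-O7-C1-C6-C5, with the ether oxygen O7 across from C5. No bond forms or breaks: this is a tetrahydropyran ring passing out of its chair. The chair is the one in which C4 on C5 is equatorial and N2 on C5 is axial. Whether this chair is the lower of the two was not computed. A neural network potential named OrbMol v2 produced both geometries and energies. The ring starts as a chair and ends as a twist-boat. The aromatic rings hang well away from O7, at the ends of the groups on C5. A forecast was written from the drawing and the motion alone, before any energy was in hand.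

The forecaster saw an ether ring with its oxygen opposite the fully substituted carbon C5, and reasoned that leaving the chair meant forcing the torsions around the ring toward eclipsing. Torsions around oxygen were taken to be softer than in an all-carbon ring, so the forecaster started from a cost somewhat below that of cyclohexane. The piperazine nitrogen N2 was thought to press on the axial hydrogens at C8 and C1, a mild contact that still destabilised the starting chair, and the move to the twist-boat was thought to splay the groups on C5 and ease it, taking a little off the end energy. The quaternary centre was judged to resist torsional change, as gauche contacts of C4 and N2 with hydrogens on the ring carbons C3 and C6 had to pass through eclipsing on the way up, which left little relief for the barrier. The amide hydrogen on the side arm was thought to reach N2, but that contact hung on the torsion about C5-C4 and not on ring shape, so it was expected to survive and add little. The pyridine and phenyl groups were counted as distant spectators, with folding in the gas phase as possible noise. The forecaster committed to a barrier slightly under the parent value and a modestly reduced end energy.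

Here is what the calculation gave. The measure is gas-phase electronic energy, from the starting form, except where stated. The ring climbs a 9.7 kcal/mol barrier in electronic energy on its way out of the chair, and the thermal count gives 9.4 kcal/mol as the free energy of activation at 298 K (low modes after Grimme). The path began from one initial conformer. The step ends 6.4 kcal/mol above its start in electronic energy. The free energy of the step at 298 K comes to 6.1 kcal/mol. The twist-boat then sits behind a return barrier of 3.3 kcal/mol in electronic energy. In the chair the total pucker of the ring is 0.57 Å, at the top of the barrier 0.60 Å, in the twist-boat 0.77 Å. The potential aims to copy ωB97M-V with def2-TZVPD. Held against the numbers, the forecast reads as follows. The forecast of 9.5 kcal/mol for the barrier in electronic energy came out 0.2 kcal/mol too low. The guess for end minus start in electronic energy, 4.5 kcal/mol, ended up 1.9 kcal/mol too low. This is the first leg of a ring inversion; the way on to the other chair was not computed.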